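The reactant `O=[C:1]1[CH:5]=[C:8](F)[C@@H:9]1F` is a four-membered ring of carbon atoms. C1 carries the carbonyl oxygen and C5 carries a hydrogen. C8 carries a fluorine, while C9 carries a fluorine and a hydrogen and is the one stereocentre of the ring. C9 is bonded to C1 and to C8, and the ring double bond joins C5 to C8.

What happens to this ring? C1-C9 breaks. C1-C5 rises to a double bond, C8-C9 rises to a double bond, and C5-C8 drops to a single bond. The open chain has a ketene unit at C1 and C5 and a carbon-carbon double bond at C8 and C9: `O=[C:1]1[CH:5]=[C:8](F)[C@@H:9]1F>>O=[C:1]=[CH:5]/[C:8](F)=[CH:9]\F`.

Where do the two paths part? Both make the same bond changes from the same reactant. They part at the new double bond alone. In the E-alkene `O=[C:1]=[CH:5]/[C:8](F)=[CH:9]\F` the fluorine on C9 stands cis to C5, and in the Z-alkene `O=[C:1]=[CH:5]/[C:8](F)=[CH:9]/F` it stands trans to C5.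

Which of the two should open more readily, judged from the structures alone? The forecaster pictured a conrotatory opening on both paths. It reasoned that the fluorine on C9 would turn outward on the way to the Z-alkene and inward on the way to the E-alkene. It reasoned that an inward fluorine would push its filled lone pairs toward the breaking bond. The forecaster expected that this filled-filled repulsion would penalise the inward turn. It thought that an outward fluorine would let the empty antibonding orbital of the carbon-fluorine bond mix favourably with the breaking bond. The forecaster expected that the carbonyl at C1 would soften the effect, because its empty in-plane orbital could accept density from an inward lone pair. It judged that the outward turn would stay preferred. The forecaster expected that the Z-alkene path would have the lower barrier, and it guessed the size of the gap as well.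

What follows is electronic energy at ωB97M-V/def2-TZVP on geometries from B3LYP-D3(BJ)/def2-SVP in the gas phase wherever nothing else is named, with each barrier counted from the reactant at its lowest located minimum. On the direction of the fork, the blind forecast that the Z-alkene path would have the lower barrier holds: the barrier in electronic energy above the reactant at its lowest located minimum at ωB97M-V/def2-TZVP//B3LYP-D3(BJ)/def2-SVP in the gas phase on the Z-alkene path, 24.2 kcal/mol, is lower than that on the E-alkene path, 33.5 kcal/mol. The blind forecast of 9.0 kcal/mol for the gap by which the Z-alkene path would lie below the other, both barriers taken in electronic energy above the reactant at its lowest located minimum at ωB97M-V/def2-TZVP//B3LYP-D3(BJ)/def2-SVP in the gas phase, came out 0.3 kcal/mol too small, which counts as a hit.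

How do the two barriers stand against each other? Set side by side, the barrier in electronic energy above the reactant at its lowest located minimum at ωB97M-V/def2-TZVP//B3LYP-D3(BJ)/def2-SVP in the gas phase of the Z-alkene path lies 9.3 kcal/mol below that of the E-alkene path. The Z-alkene path is favoured over the E-alkene path, of the paths computed.

What of the energy balance of each step? For each step as a whole, the reaction energy in electronic energy between the separate, relaxed molecules of the two sides at ωB97M-V/def2-TZVP//B3LYP-D3(BJ)/def2-SVP in the gas phase on the E-alkene path, -0.4 kcal/mol, is lower than that on the Z-alkene path, 1.1 kcal/mol.

The next question concerns the transition states themselves. Bond orders are Wiberg bond orders in the IAO basis, at B3LYP-D3(BJ)/def2-SVP. Where does the breaking bond stand at each saddle point? The share of its change in bond order that C1-C9 has made at the E-alkene transition state, 59%, and that at the Z-alkene transition state, 57%, are about the same. For the position of each saddle point on its path, the transition state is central in both paths.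

And the barriers on the footing of the geometry method? The barrier in electronic energy above the reactant at its lowest located minimum at B3LYP-D3(BJ)/def2-SVP in the gas phase on the E-alkene path, 29.6 kcal/mol, is higher than that on the Z-alkene path, 20.5 kcal/mol.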